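On one set of structures, how high is the barrier of the step `COC[C:7]1=[CH:4]CCC1.C[C:5](=[O:9])[O:6][OH:10]>>COC[C@:7]12CCC[C@H:4]1[O:10]2.C[C:5]([OH:9])=[O:6]` at each of six levels, and how far does each number lie from the value at the level of the geometry?

Begin with the groups on the reacting atoms. The first reactant contains a five-membered ring of carbon atoms with one double bond in it. That double bond is C7-C4. C7 carries a methoxymethyl group, and C4 carries one hydrogen. In the second reactant, C5 carries a methyl group, is doubly bonded to O9 and singly bonded to O6. O6 is bonded to O10, and O10 bears H10.

Now compare the two sides of the arrow. C7-O10 and C4-O10 form, and O10-O6 breaks, which places O10 on both ring carbons. O10-H10 breaks and H10-O9 forms, which places H10 on O9. C7-C4 drops to a single bond, O6-C5 rises to a double bond and C5-O9 drops to a single bond.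

The step drawn here, read from left to right, is an epoxidation of an alkene by a peracid (the Prilezhaev reaction).

The saddle point and the minima on both sides were optimised at B3LYP-D3(BJ)/def2-SVP in gas phase, and every other level is a single point on those structures. Two questions are open. How high is the barrier at each level, and what energy separates the two sides?

Unless something else is named, barriers are counted from the separated molecules and given in electronic energy, in the gas phase, at B3LYP-D3(BJ)/def2-SVP. At the level of the geometry, the calculation gives a barrier of 6.3 kcal/mol above the separated molecules, in electronic energy at B3LYP-D3(BJ)/def2-SVP in the gas phase. The first two single-point levels share one basis set. The first of them assigns the step a barrier of 11.8 kcal/mol above the separated molecules, in electronic energy at B3LYP/6-31G(d)//B3LYP-D3(BJ)/def2-SVP in the gas phase. The second assigns it a barrier of 19.8 kcal/mol above the separated molecules, in electronic energy at M06-2X/6-31G(d)//B3LYP-D3(BJ)/def2-SVP in the gas phase. The next two levels share one name before the slash and differ in basis set. Here the step has a barrier of 10.6 kcal/mol above the separated molecules, in electronic energy at PBE0-D3(BJ)/def2-SVP//B3LYP-D3(BJ)/def2-SVP in the gas phase. Its partner level yields a barrier of 13.2 kcal/mol above the separated molecules, in electronic energy at PBE0-D3(BJ)/def2-TZVP//B3LYP-D3(BJ)/def2-SVP in the gas phase. The last single point brings a barrier of 18.8 kcal/mol above the separated molecules, in electronic energy at ωB97M-V/def2-TZVP//B3LYP-D3(BJ)/def2-SVP in the gas phase.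

The second question concerns the two ends of the step, taken in the same order of levels. The level of the geometry yields a reaction energy of -53.1 kcal/mol between the separate, relaxed molecules of the two sides, in electronic energy at B3LYP-D3(BJ)/def2-SVP in the gas phase. The first pair of single points brings a reaction energy of -49.9 kcal/mol between the separate, relaxed molecules of the two sides, in electronic energy at B3LYP/6-31G(d)//B3LYP-D3(BJ)/def2-SVP in the gas phase, and then a reaction energy of -59.0 kcal/mol between the separate, relaxed molecules of the two sides, in electronic energy at M06-2X/6-31G(d)//B3LYP-D3(BJ)/def2-SVP in the gas phase. The second pair brings a reaction energy of -58.0 kcal/mol between the separate, relaxed molecules of the two sides, in electronic energy at PBE0-D3(BJ)/def2-SVP//B3LYP-D3(BJ)/def2-SVP in the gas phase, and then a reaction energy of -53.8 kcal/mol between the separate, relaxed molecules of the two sides, in electronic energy at PBE0-D3(BJ)/def2-TZVP//B3LYP-D3(BJ)/def2-SVP in the gas phase. The last single point comes to a reaction energy of -54.3 kcal/mol between the separate, relaxed molecules of the two sides, in electronic energy at ωB97M-V/def2-TZVP//B3LYP-D3(BJ)/def2-SVP in the gas phase.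

That leaves the distance of each barrier from the value at the level of the geometry, again level by level. Take the pair that shares a basis set. With B3LYP-D3(BJ)/def2-SVP as the reference, B3LYP/6-31G(d)//B3LYP-D3(BJ)/def2-SVP gives a barrier, counted from the separated molecules, that is 5.5 kcal/mol higher, in electronic energy in the gas phase. With B3LYP-D3(BJ)/def2-SVP as the reference, M06-2X/6-31G(d)//B3LYP-D3(BJ)/def2-SVP gives a barrier, counted from the separated molecules, that is 13.5 kcal/mol higher, in electronic energy in the gas phase. Now take the pair that differs in basis set. With B3LYP-D3(BJ)/def2-SVP as the reference, PBE0-D3(BJ)/def2-SVP//B3LYP-D3(BJ)/def2-SVP gives a barrier, counted from the separated molecules, that is 4.3 kcal/mol higher, in electronic energy in the gas phase. With B3LYP-D3(BJ)/def2-SVP as the reference, PBE0-D3(BJ)/def2-TZVP//B3LYP-D3(BJ)/def2-SVP gives a barrier, counted from the separated molecules, that is 6.9 kcal/mol higher, in electronic energy in the gas phase. One level remains. With B3LYP-D3(BJ)/def2-SVP as the reference, ωB97M-V/def2-TZVP//B3LYP-D3(BJ)/def2-SVP gives a barrier, counted from the separated molecules, that is 12.5 kcal/mol higher, in electronic energy in the gas phase.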